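In the reaction `C[C:2](=O)[O:3]/[CH:7]=[CH:4]\[CH:1]=[N:9]\c1ccc(C(F)(F)F)cc1>>C[C:2](=O)[N:9](c1ccc(C(F)(F)F)cc1)/[CH:1]=[CH:4]\[CH:7]=[O:3]`, an acetyl group sits on O3 through its carbonyl carbon C2, and a phenyl ring sits on N9, with a trifluoromethyl group para to N9 on that six-membered ring. The step drawn here, read from left to right, is a 1,5-shift of an acyl group from oxygen to nitrogen. The reactant `C[C:2](=O)[O:3]/[CH:7]=[CH:4]\[CH:1]=[N:9]\c1ccc(C(F)(F)F)cc1` joins an enol ester and an imine in one open chain. Five atoms make up that chain: O3, C7, C4, C1 and N9. O3 is an ester oxygen with two neighbours, C2 and C7. C7 and C4 share a carbon-carbon double bond, with O3 and C1 cis across it as drawn. C1 is the imine carbon, double-bonded to N9, and the aryl group and C4 stand trans across that double bond as drawn. C7, C4 and C1 each carry one hydrogen, and N9 carries none. Beyond C2, the acetyl group holds a methyl group and a carbonyl oxygen, and neither of these is a reacting atom. The new N9-C2 bond forms, and the O3-C2 bond breaks. Along the chain, C1-C4 rises to a double bond and C7-O3 rises to a double bond. N9-C1 drops to a single bond, and C4-C7 drops to a single bond. In the product `C[C:2](=O)[N:9](/[CH:1]=[CH:4]\[CH:7]=[O:3])c1ccc(C(F)(F)F)cc1`, N9 is an amide nitrogen bearing the acetyl group, the aryl group and C1. C7 is now an aldehyde carbon with O3 as its carbonyl oxygen, and N9 and C7 stand cis across the new carbon-carbon double bond as drawn. Counted from the reactant at its lowest located minimum: electronic energies, gas phase, geometries from B3LYP-D3(BJ)/def2-SVP throughout. 18.3 kcal/mol at M06-2X/def2-TZVP, 16.5 kcal/mol at ωB97M-V/def2-TZVP: this step's barrier moves by -1.8 kcal/mol between the two. Of its class 64 steps are computed alike: for them that move has a median of -0.8 kcal/mol, and eight of ten lie between -1.8 kcal/mol and -0.5 kcal/mol: this step lies at the lower edge of that span. In eight of ten or more of these steps the class's median, added to the barrier at M06-2X/def2-TZVP, gave the barrier at ωB97M-V/def2-TZVP to within 1.0 kcal/mol: on a next step of the class computed alike allow for that much. Held against this step: the sum, 17.5 kcal/mol, lies 1.0 kcal/mol from the barrier at ωB97M-V/def2-TZVP, 16.5 kcal/mol: inside the allowance.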